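Which bonds change in this step, and what can I carry from its barrier to a further step of the same class?

Start with the groups on the reacting atoms in the drawing, `C[N+:9](=[CH2:6])[N-:1]C(=O)c1ccccc1.FC(F)(F)[C:8]#[CH:4]>>C[N:9]1[CH2:6][CH:4]=[C:8](C(F)(F)F)[N:1]1C(=O)c1ccccc1`.

As drawn, from left to right, this step is a 1,3-dipolar cycloaddition of an azomethine imine to an alkyne.

Take `C[N+:9](=[CH2:6])[N-:1]C(=O)c1ccccc1`, a chain of three reacting atoms: C6, N9 and N1. C6 is a methylene end, with two hydrogens beside its double bond to N9. N9, in the middle, carries a methyl group and the formal positive charge. N1, at the other end, carries the formal negative charge and a benzoyl group. The alkyne `FC(F)(F)[C:8]#[CH:4]` offers the two carbons of its triple bond: C4 holds a hydrogen, and C8 holds a trifluoromethyl group.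

Two bonds form: C6-C4 forms between the methylene end and the hydrogen-bearing carbon, and N1-C8 forms between the negatively charged nitrogen and the carbon with the trifluoromethyl group. C6-N9 drops to a single bond, and the product carries no formal charge on N9 or N1. C4-C8, a triple bond in the alkyne, is a double bond in the product, `C[N:9]1[CH2:6][CH:4]=[C:8](C(F)(F)F)[N:1]1C(=O)c1ccccc1`. That product is a five-membered ring of N1, N9, C6, C4 and C8.

No structure was relaxed in a solvent model: each such model acts on the gas-phase geometries as they are; one level serves throughout, B3LYP-D3(BJ)/def2-SVP, and the energies are electronic; each barrier stands above the separated molecules.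

For this step a barrier of 3.3 kcal/mol in the gas phase stands beside one of 4.3 kcal/mol in a conductor-like polarizable continuum model of toluene, and the shift is +1.0 kcal/mol.

Across the 187 steps counted in this class, the same change of medium shifts the barrier by +1.7 kcal/mol in the median, and by +1.0 kcal/mol to +3.0 kcal/mol in eight of ten; this step belongs to those counted and lies at the lower edge of that span.

If a further step of this class is in question, to get the barrier in the conductor-like model of toluene, add 1.7 kcal/mol to the one in the gas phase; the margin on that is 1.3 kcal/mol (so far does the span reach from its median); the margin is as wide as the shift scatters in the class and says nothing of a model's accuracy; more than half of the median shift is margin here (1.3 kcal/mol of 1.7 kcal/mol): the direction carries to a further step, the size much less so.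

Carried out on this step, the rule gives 3.3 kcal/mol plus 1.7 kcal/mol, that is 5.0 kcal/mol, while the conductor-like model of toluene gives 4.3 kcal/mol, a distance of 0.7 kcal/mol, inside the margin; without the 1.7 kcal/mol of the rule the gap is 1.0 kcal/mol.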